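The question is how high the barrier is for the ring closure of `C=C[C+](C=C)OC(C)=O` to `CC(=O)OC1=CCC[CH+]1`, how long the forming bond is at the transition state, and where that transition state lies on the path.

The forecaster could see the two structures, the bonds that change, the level, the medium and what was asked; it could see no number of the calculation. The drawing `CC(=O)O[C+]([CH:3]=[CH2:1])[CH:5]=[CH2:2]` shows a central cationic carbon that carries the ester group through an oxygen atom. Two arms leave this carbon. C3 and C1 form one arm and C5 and C2 the other, each joined by a double bond, and C1 and C2 are methylene ends. C1-C2 forms, so a ring closes. C1-C3 and C5-C2 each drop to a single bond, and the bond from the central carbon to one of the two arms rises to a double bond. The drawn product has a five-membered ring.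

The forecaster reasoned that this was an electrocyclic closure of a pentadienyl cation with four electrons in play. It pictured C1 and C2 swinging together in a conrotatory sense. A lone pair of the ester oxygen should steady the open cation and raise the barrier somewhat. The forecaster judged an acyloxy group a weaker donor than an alkoxy or hydroxy group, and it expected only a mild retarding effect. The same oxygen would stay on the central carbon of the new allyl cation, and the forecaster mistakenly supposed that its stabilisation would remain in the product, though from that position the oxygen's lone pair cannot delocalise the charge. The gain of a sigma bond at the cost of a pi bond should make the closure clearly downhill. The forecaster inferred its barrier from the mild donor and the downhill outcome. The forecaster expected C1 and C2 to be still apart at the transition state. The forecaster pictured a central transition state between the open cation and the closed ring.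

The calculation now takes these items one at a time, starting with the energies. Unless something else is named, an energy here is an electronic energy at ωB97M-V/def2-TZVP on geometries from B3LYP-D3(BJ)/def2-SVP in the gas phase, and a barrier is counted from the reactant at its lowest located minimum. Across the whole step the calculation finds a reaction energy of -12.8 kcal/mol in electronic energy between the separate, relaxed molecules of the two sides at ωB97M-V/def2-TZVP//B3LYP-D3(BJ)/def2-SVP in the gas phase. How high is the climb to the saddle point? With the saddle point and the minima on both sides kept as optimised at B3LYP-D3(BJ)/def2-SVP, the barrier in electronic energy above the reactant at its lowest located minimum in the gas phase comes to 14.0 kcal/mol at B3LYP-D3(BJ)/def2-SVP, 12.5 kcal/mol at M06-2X/6-31G(d), 13.8 kcal/mol at ωB97X-D/def2-SVP, 13.0 kcal/mol at ωB97X-D/def2-TZVP and 12.2 kcal/mol at ωB97M-V/def2-TZVP. The blind forecast of 13.0 kcal/mol for the barrier in electronic energy above the reactant at its lowest located minimum at ωB97M-V/def2-TZVP//B3LYP-D3(BJ)/def2-SVP in the gas phase was 0.8 kcal/mol too high, which counts as a hit.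

What happens to this climb in a continuum medium? Going from the gas phase to a conductor-like polarizable continuum model of toluene at B3LYP-D3(BJ)/def2-SVP, in electronic energy, lowers the barrier, counted from the reactant at its lowest located minimum, by 1.3 kcal/mol, and going from the gas phase to the SMD (solvation model based on density) continuum model of toluene at B3LYP-D3(BJ)/def2-SVP, in electronic energy, lowers the barrier, counted from the reactant at its lowest located minimum, by 2.3 kcal/mol. Going from the gas phase to a conductor-like polarizable continuum model of acetonitrile at B3LYP-D3(BJ)/def2-SVP, in electronic energy, lowers the barrier, counted from the reactant at its lowest located minimum, by 2.4 kcal/mol, and going from the gas phase to the SMD (solvation model based on density) continuum model of acetonitrile at B3LYP-D3(BJ)/def2-SVP, in electronic energy, lowers the barrier, counted from the reactant at its lowest located minimum, by 3.6 kcal/mol.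

The next matter is the geometry of the closure. Between the open cation and the ring, the path runs in one stage. The optimised saddle point has C1-C2 at 2.16 Å at the transition state. The forecast of 2.20 Å for C1-C2 was 0.04 Å too long, which counts as a hit. The closed ring, at the other end, has C1-C2 at 1.53 Å at the product end of the path.

How far have the bonds come at the saddle point? For this question, by bond order is meant the Wiberg bond order in the IAO basis, by charge the IAO charge, at B3LYP-D3(BJ)/def2-SVP. The open cation has C1 with a charge of -0.15 e at the reactant end of the path and C2 with a charge of -0.14 e. The saddle point has C1 with a charge of -0.17 e at the transition state and C2 with a charge of -0.17 e. At this same point the new bond shows a bond order of 0.41 for C1-C2. The two arms show a bond order of 1.45 for C1-C3 and a bond order of 1.46 for C5-C2. C1-C2 stands at 38% of its change in bond order. For the position of the saddle point on the path, the blind forecast that the transition state would be central does not hold: the transition state is early.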